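We start at the board with what sits on the reacting atoms as drawn. The alkene `[CH2:1]=[C:7](C)C(OC)OC` carries a methyl group and a dimethoxymethyl group on C7, while C1 is a bare methylene end. The azide `C=C[N:3]=[N+:4]=[N-:9]` has a vinyl group on N3, and the azide `N#CC[N:3]=[N+:4]=[N-:9]` has a cyanomethyl group in that same place. That is the one change between our two members, and it sits directly on N3, an atom that gains a bond. Let us write the vinyl member out in full: `C=C[N:3]=[N+:4]=[N-:9].COC(OC)[C:7](C)=[CH2:1]>>C=C[N:3]1[N:4]=[N:9][C@:7](C)(C(OC)OC)[CH2:1]1`. Two bonds form, N3-C1 and N9-C7, so a five-membered ring closes. C1-C7 drops to a single bond, and N3-N4 drops to a single bond as well.

What could one say from these drawings alone? The forecaster reasoned that the barrier should depend on the filled orbital of the alkene meeting the empty orbital of the azide. It reasoned that the cyano group would pull density from N3 through one carbon and lower that empty orbital. The forecaster expected the vinyl azide to lose part of its conjugation as the azide bends on the way to the transition state. It thought the vinyl group would also donate pi density toward N3, which is probably mistaken, since in a vinyl azide the lone pair on N3 donates into the vinyl group. The forecaster concluded that the cyanomethyl member would have the lower barrier, and it guessed a size for the gap.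

Energies are given in electronic energy at ωB97M-V/def2-TZVP//B3LYP-D3(BJ)/def2-SVP in the gas phase and a barrier is counted from the separated molecules, unless something else is named. The blind forecast that the cyanomethyl member would have the lower barrier holds: the barrier in electronic energy above the separated molecules at ωB97M-V/def2-TZVP//B3LYP-D3(BJ)/def2-SVP in the gas phase for the cyanomethyl member, 16.3 kcal/mol, is lower than that for the vinyl member, 19.3 kcal/mol. On the size of the gap, the blind forecast of 1.5 kcal/mol for the gap by which the cyanomethyl member would lie below the other, both barriers taken in electronic energy above the separated molecules at ωB97M-V/def2-TZVP//B3LYP-D3(BJ)/def2-SVP in the gas phase, came out 1.5 kcal/mol too small, which counts as a hit. As a single difference between the members, the barrier in electronic energy above the separated molecules at ωB97M-V/def2-TZVP//B3LYP-D3(BJ)/def2-SVP in the gas phase of the vinyl member lies 3.0 kcal/mol above that of the cyanomethyl member.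

Now we look at each transition state in turn, with a word on our conventions: bond orders are Wiberg bond orders in the IAO basis and charges are IAO charges, at B3LYP-D3(BJ)/def2-SVP. The change sits on N3. We ask about N3-C1 and then about N9-C7, and we also want the charges on the atoms that carry them. The two members are about the same in the share of its change in bond order that N3-C1 has made, the share of its change in bond order that N9-C7 has made, the charge on N9, the charge on C1 and the charge on C7, all at the transition state. As for the position along the path, the transition state is early in both members. On N3 itself, the charge on N3 at the transition state of the cyanomethyl member, -0.21 e, is more negative than that at the transition state of the vinyl member, -0.17 e.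

Where does each step end? The vinyl member arrives at `C=CN1C[C@@](C)(C(OC)OC)N=N1` and the cyanomethyl member at `COC(OC)[C@]1(C)CN(CC#N)N=N1`. Between these products and their reactants, the reaction energy in electronic energy between the separate, relaxed molecules of the two sides at ωB97M-V/def2-TZVP//B3LYP-D3(BJ)/def2-SVP in the gas phase for the cyanomethyl member, -36.1 kcal/mol, and that for the vinyl member, -35.9 kcal/mol, are about the same. We close on the barriers once again: the barrier in electronic energy above the separated molecules at B3LYP-D3(BJ)/def2-SVP in the gas phase for the vinyl member, 12.8 kcal/mol, is higher than that for the cyanomethyl member, 9.5 kcal/mol.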